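`CC(=O)O/[CH:9]=[CH:1]\[CH2:5][O:6][C:7]#[N:2]>>CC(=O)O[C@H:9]([CH:1]=[CH2:5])[N:2]=[C:7]=[O:6]`

`CC(C)O/[CH:9]=[CH:1]\[CH2:5][O:6][C:7]#[N:2]>>CC(C)O[C@@H:9]([CH:1]=[CH2:5])[N:2]=[C:7]=[O:6]`

The pair shown is made of two reactions of a single class: from left to right as drawn, a [3,3]-sigmatropic rearrangement of an allylic cyanate or thiocyanate to an isocyanate or isothiocyanate each time.

The acetoxy member and the isopropoxy member share one reacting chain of six atoms: C9, C1, C5, O6, C7 and N2. On each left-hand side, C9 and C1 are the two carbons of a double bond, and the methylene carbon C5 stands on C1. C5 carries O6, and O6 carries the cyano group, with C7 triple-bonded to N2. Each right-hand side is an isocyanate on C9, which also carries a vinyl group made up of C1 and C5. The bonds that differ between the two sides are the same in both reactions. The right-hand side has the new bond N2-C9, which the left-hand side lacks, and O6-C5 is lost. C1-C9 drops to a single bond, and C5-C1 rises to a double bond. N2-C7 drops to a double bond, and C7-O6 rises to a double bond. The one group changed is the substituent on C9, bound through its oxygen: acetoxy in the acetoxy member, isopropoxy in the isopropoxy member. On both sides of each reaction it sits on C9, an atom whose bonds change.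

Lower means further towards the negative; at 1.0 kcal/mol or less apart, two reaction energies are too close to call; either member's reaction energy is a difference between the reactant and the product, each at its lowest located minimum: right-hand side less left-hand side; the reaction energies compared are electronic ones, for the gas phase; the same structures, those optimised at B3LYP-D3(BJ)/def2-SVP, are used at both levels. At B3LYP-D3(BJ)/def2-SVP the reaction energy of the acetoxy member is -28.8 kcal/mol and that of the isopropoxy member -25.0 kcal/mol; the difference comes to 3.8 kcal/mol, and the lower value belongs to the acetoxy member. The acetoxy member has a reaction energy of -27.5 kcal/mol at ωB97M-V/def2-TZVP, the isopropoxy member one of -23.0 kcal/mol; the acetoxy member's reaction energy is the lower of the two, by 4.5 kcal/mol. On paper, the isopropoxy member's reaction forwards and the acetoxy member's backwards add up to an exchange, whose energy is the isopropoxy member's reaction energy less the acetoxy member's. The shifts from B3LYP-D3(BJ)/def2-SVP to ωB97M-V/def2-TZVP are +1.3 kcal/mol (the acetoxy member) and +2.0 kcal/mol (the isopropoxy member); that takes the difference from +3.8 kcal/mol to +4.5 kcal/mol: a change of 0.7 kcal/mol. For 206 pairs from 148 reactions of the class, the median shift of a reaction energy is 4.2 kcal/mol in size, the median change of a difference 0.5 kcal/mol; eight in ten differences change by 1.3 kcal/mol or less; of 152 pairs with a lower member at B3LYP-D3(BJ)/def2-SVP, that member is still the lower at ωB97M-V/def2-TZVP in 146, the other one in none, and the call is too close in 6; this pair is part of that count. If the pair is a new one of this class, the difference at B3LYP-D3(BJ)/def2-SVP serves as the estimate at ωB97M-V/def2-TZVP, to within 1.3 kcal/mol eight times out of ten; the ranking is kept in 146 of 152 ranked pairs; one reaction energy alone shifts by 4.2 kcal/mol in the median, at least double the 0.5 kcal/mol of a difference; agreement between the two settings is counted; the accuracy of either level is a separate matter. Carried over unchanged, this pair's difference would be off by 0.7 kcal/mol, within the 1.3 kcal/mol allowed; at B3LYP-D3(BJ)/def2-SVP as at ωB97M-V/def2-TZVP, the lower reaction energy belongs to the acetoxy member.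

How often such an estimate holds was counted on some computed cases of the class; for further cases it may hold less often.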